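Note to self, the bonds to settle in `CO[C@H:4]1[C:9](=O)[CH:2]=[C:3]1CC(C)C>>CO/[CH:4]=[C:3](\CC(C)C)[CH:2]=[C:9]=O`: C9-C4 breaks, C9-C2 rises to a double bond, C3-C4 rises to a double bond, and C2-C3 drops to a single bond. That is the whole ledger. Nothing joins up that starts apart: the other three changes are order changes on bonds already in place.

The reactant `CO[C@H:4]1[C:9](=O)[CH:2]=[C:3]1CC(C)C` is a cyclobutenone, a four-membered ring with the atoms in the order C4, C9, C2, C3 and back to C4. Walk round it. C9 is the ketone carbon. C2 is the alkene carbon with a hydrogen. C3 is the other alkene carbon and carries the isobutyl group. C4 is the saturated ring carbon, the one stereocentre, with a hydrogen and the methoxy group.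

Cutting C9-C4 opens the ring, so the product `CO/[CH:4]=[C:3](/[CH:2]=[C:9]=O)CC(C)C` is an open chain. Electron bookkeeping: the bonding pair of C9-C4 and the pi pair of C2-C3 are the two pairs that get redistributed, and they end up as the pi pairs of C9-C2 and C3-C4. Now each carbon in turn. C9 keeps its oxygen and ends with two neighbours, C2 and that oxygen, double-bonded to both: a ketene carbon. C4 has three neighbours in the product, namely its hydrogen, the methoxy oxygen and C3, and the stereocentre is gone. C2 keeps its hydrogen, C3 keeps the isobutyl group. The product is a vinylketene with an enol ether end. As drawn, the methoxy group on C4 and the isobutyl group on C3 stand cis across the C3-C4 double bond.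

Next question: how high is the pass between these two structures?

Energies are electronic, at B3LYP-D3(BJ)/def2-SVP; the barrier is counted from the minimum at the reactant end of the path; each number in a solvent rests on single points at the gas-phase geometries and is set against the gas phase; 0.5 kcal/mol or less counts as about the same. In the calculation the ring opening has a barrier of 20.9 kcal/mol in the gas phase. For acetonitrile, the conductor-like model raises the barrier by 0.7 kcal/mol; SMD raises it by 1.0 kcal/mol. For toluene, the conductor-like model raises the barrier by 0.4 kcal/mol; SMD raises it by 0.7 kcal/mol: the first counts as about the same as in the gas phase. In the conductor-like model the barrier comes out about the same in acetonitrile and in toluene: 0.3 kcal/mol apart. By charge is meant the IAO charge. The labelled atoms are the ring carbons of the reactant as drawn, C2, C3, C4 and C9: at them C9-C4 breaks, C9-C2 and C3-C4 rise to double bonds, and C2-C3 drops to a single bond. At the transition state the labelled atoms bear about as much charge, signs aside, as at the reactant end of the path. Take 100 steps computed alike whose labelled atoms bear about as much charge, signs aside, at the transition state: acetonitrile in the conductor-like model lowers the barrier in 51 of them, leaves it about the same in 33 and raises it in 16; this step is among the 16 with the higher barrier; in SMD acetonitrile raises this step's barrier.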